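`N#CC[N:5]=[N+:6]=[N-:3].CS(=O)(=O)/[CH:7]=[CH:2]/C`

Which bonds have to be made and broken between N5, N3, C7 and C2? You read them off the reaction as drawn: `N#CC[N:5]=[N+:6]=[N-:3].CS(=O)(=O)/[CH:7]=[CH:2]/C>>CS(=O)(=O)[C@H:7]1[N:5](CC#N)[N:6]=[N:3][C@@H:2]1C`. The step drawn here, read from left to right, is a 1,3-dipolar cycloaddition of an azide to an alkene. On the left you have two molecules. The azide is a chain of three nitrogens, N5, N6 and N3, with a formal plus charge on N6 and a formal minus charge on N3; N5 carries a methylene group, and that methylene carries the cyano group. The alkene has a double bond between C7 and C2, with a methylsulfonyl group and one hydrogen on C7, a methyl group and one hydrogen on C2, and the two groups drawn trans. What is new on the right? Two bonds form: N5-C7 and N3-C2. What is gone? No bond is drawn as lost outright: N5-N6 drops to a single bond, and C7-C2 drops to a single bond. The product is one molecule, a ring of five atoms, three nitrogens and two carbons, in which N6 and N3 are joined by a double bond and carry no formal charge. Where do the substituents stand now? You find the cyanomethyl group on N5, the methylsulfonyl group on C7 and the methyl group on C2, and both ring carbons are drawn as stereocentres. The two levels differ in how the energy is computed, not in the structures: the geometries are those of B3LYP-D3(BJ)/def2-SVP; all energies are electronic energies in the gas phase; each reaction energy is taken between the separate, relaxed molecules of the two sides. For this step the calculation gives a reaction energy of -31.1 kcal/mol at M06-2X/def2-TZVP and of -34.7 kcal/mol at ωB97M-V/def2-TZVP; that is a shift of -3.6 kcal/mol. Among the 636 steps counted for this class, the median shift is -3.4 kcal/mol and eight of ten fall between -4.0 kcal/mol and -2.8 kcal/mol; among those counted, this step lies inside that span. For a further step of this class, the estimate of the reaction energy at ωB97M-V/def2-TZVP is the value at M06-2X/def2-TZVP less 3.4 kcal/mol, allowing 0.6 kcal/mol, that span's farthest reach from its median; such a margin covers the move from one level to the other and says nothing of the error left at the second. Worked on this step, -31.1 kcal/mol less 3.4 kcal/mol makes -34.5 kcal/mol, where ωB97M-V/def2-TZVP gives -34.7 kcal/mol, 0.2 kcal/mol away, inside the margin.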